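Every bond survives this step, and the start and end are drawn alike; all that changes is the angle about a single bond between rings. Here are the cases: `COc1[c:6]([c:9]([cH:8]cc1OC)-[c:7]1[c:1](c2c([s:3]1)cccc2)[CH2:5]N)[O:4]C`, molecule A, and `n1([c:15]([c:18](-[c:13]2[cH:11]ccc[c:19]2[CH2:17]OC)[c:12]([CH3:16])n1)[O:14][CH3:20])-c1ccccc1`, molecule B. In both drawings the moving bond joins a carbon of a benzene ring to a carbon of a ring that contains heteroatoms. In each the step is a biaryl-type turn through the plane. The differences start at that partner ring: molecule A carries a benzothiophene, with sulfur in the ring, while molecule B carries a pyrazole, with a phenyl ring on nitrogen. The benzene rings differ too, with three methoxy groups in molecule A and a methoxymethyl group in molecule B. The neural network potential OrbMol v2 gave both geometries and energies. Take molecule A first, and begin with the atoms flanking the moving bond. Of the four atoms beside the axis of molecule A, C6 bears a methoxy group, C8 bears a hydrogen, C1 bears a methylene carbon and S3 is bare. That methylene carbon carries an amino group. Which flanks meet when the rings pass through the plane? At the transition state C1 of molecule A faces C8 and S3 faces C6. In the first minimum the twist about C7-C9 of molecule A is about 50°, at the transition state 8°, in the second minimum about 70°. At the saddle point the dihedral angle C1-C7-C9-C6 of molecule A comes to 173°. What comes nearest on each side of the passage? Where C1 of molecule A passes C8, the nearest approach is H5···H8 at 1.86 Å. Where S3 of molecule A passes C6, S3···O4 closes to 2.64 Å at the saddle point. Now check the frame around the moving bond. The angle C7-C9-C8 of molecule A reads 122° at the transition state, against 120° in the first minimum and 121° in the second minimum. C7-C9 of molecule A is 1.48 Å at all three points. Energies next. Barriers count from the starting minimum, as gas-phase electronic energy. The passage costs a barrier of 5.9 kcal/mol for molecule A. Each barrier comes from one starting conformer only. End minus start of molecule A comes to 0.2 kcal/mol, and the two count as level. Molecule B gets the same walk-through, flanks first. Of the four atoms beside the axis of molecule B, C19 bears a methylene carbon, C11 bears a hydrogen, C12 bears a methyl group and C15 bears a methoxy group. Here the methylene carbon belongs to the methoxymethyl arm. Which flanks meet this time? At the saddle point C19 of molecule B faces C15 and C11 faces C12. The twist about C13-C18 of molecule B goes from about 85° in the first minimum to 2° at the saddle point and to about 55° in the second minimum. The dihedral angle C19-C13-C18-C12 of molecule B measures -178° at the saddle point. Where C19 of molecule B passes C15, H17···O14 closes to 2.12 Å in the transition structure. Where C11 of molecule B passes C12, the nearest approach is H11···H16 at 1.98 Å. C13-C18 of molecule B is 1.48 Å in the first minimum, 1.50 Å at the saddle and 1.48 Å in the second minimum. The pyrazole methoxy group joins in. C15-O14 of molecule B turns as well on the way. The path crests at a saddle point 12.4 kcal/mol above the start for molecule B. Counted from the start, the final form of molecule B is 2.1 kcal/mol higher. That leaves a return barrier of molecule B of 10.3 kcal/mol. The potential mimics ωB97M-V in def2-TZVPD. Both profiles come from that treatment, start to end. Each molecule has a single computed transition state here, and more may exist. Now put the barriers side by side. From molecule A to molecule B the barrier goes up by 6.5 kcal/mol. Keep in mind that the partner rings and side arms change along with the flanks. These are different molecules, so a gap in barrier need not come from the axis alone.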